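In `[N-:6]=[N+:5]=[O:4].COC(OC)[C:3](C)=[CH2:8]>>COC(OC)[C@:3]1(C)[N:6]=[N:5][O:4][CH2:8]1`, the alkene carbon C3 carries a methyl group and a dimethoxymethyl group, whose central carbon holds two methoxy groups and one hydrogen. C8, the other carbon of the double bond, is a methylene end with two hydrogens and no further group. The alkene is neutral and holds its two oxygen atoms in the methoxy groups, one carbon away from C3. Its partner is nitrous oxide, a chain of three atoms drawn with two double bonds, N6 at one end with a negative formal charge, N5 in the middle with a positive formal charge, and O4 at the other end. Neither end of the chain carries a substituent. Two bonds form between the molecules: O4-C8 forms at the methylene end of the alkene, and N6-C3 forms at its substituted carbon. In the same step C8-C3 drops to a single bond and O4-N5 drops to a single bond. The product contains a new ring of five atoms. In it C3 is a stereocentre, bonded to N6, C8 is a ring methylene, bonded to O4, and the formal charges on N5 and N6 are gone. We have computed 33 reactions of this reaction's class ourselves and counted them into a card (a summary in numbers, counted over reactions of one class); as drawn, each of them is a 1,3-dipolar cycloaddition of nitrous oxide to an alkene; without exception they pair nitrous oxide with N-allylmaleimide, or a monosubstituted or 1,1-disubstituted alkene; of each the card counts the path that bonds the substituted carbon of the alkene to the nitrogen end of the dipole. The level is ωB97M-V/def2-TZVP//B3LYP-D3(BJ)/def2-SVP in the gas phase, the energies are electronic, and a barrier counts from the separated molecules. The card's barriers: median 28.8 kcal/mol; eight in ten from 27.2 kcal/mol to 31.8 kcal/mol. As an estimate for a member left out, the median of the others has a mean absolute error of 1.6 kcal/mol; for 73% of the members it lies within two kcal/mol. The other members' median gives this reaction 28.8 kcal/mol. Computed for this reaction itself, the barrier is 28.2 kcal/mol. Among the card's barriers this one lies inside the span that holds eight of ten. The estimate is 0.6 kcal/mol too high; this miss is smaller than the card's mean error, 1.6 kcal/mol. At the saddle point, in eight of ten of the card's reactions O4-C8 measures between 1.97 Å and 2.07 Å; the card's estimate is 2.01 Å, the calculated length 2.06 Å; in eight of ten of the card's reactions N6-C3 measures between 2.02 Å and 2.07 Å; the card's estimate is 2.05 Å, the calculated length 2.03 Å.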